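What sits on and next to the reacting atoms of `c1ccc(O[C:7]2=[CH:3][C@H:1]([B:6]3OCCO3)[CH:9]=[CH:2]2)cc1>>c1ccc(O[C:7]2=[CH:2][C@@H:9]([B:6]3OCCO3)[CH:1]=[CH:3]2)cc1`? The ring of five carbons runs C1, C9, C2, C7, C3. C1 carries one hydrogen and the boron atom B6. B6 also has two oxygen atoms, and a two-carbon bridge joins them into a five-membered ring with boron. C9, the neighbour of C1 and the atom that receives boron, bears one hydrogen and a double bond to C2. On the other side of C1 stands C3, with one hydrogen and a double bond to C7. C7 carries the phenoxy group, an oxygen that links the ring to a phenyl ring, and C2 has one hydrogen.

What kind of step is this?

The step drawn here, read from left to right, is a [1,5]-sigmatropic shift of a boryl group around a cyclopentadiene ring. The two sides of this step are mirror images of one molecule, which a drawing without stereo marks does not show: the step is degenerate.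

Which bonds change? B6-C9 forms and B6-C1 breaks. C9-C2 drops to a single bond, C7-C3 drops to a single bond, C1-C3 rises to a double bond and C2-C7 rises to a double bond.

What does each reacting atom bear in the product? C9 now holds B6 and one hydrogen, as the one ring carbon without a double bond. C1 holds one hydrogen and no boron.

Electronic energies in the gas phase, barriers from the reactant at its lowest located minimum; both levels on geometries from B3LYP-D3(BJ)/def2-SVP.

Between M06-2X/def2-TZVP and ωB97M-V/def2-TZVP this step's barrier moves by +1.4 kcal/mol: from 12.9 kcal/mol to 14.3 kcal/mol. The moves of 92 steps computed alike in its class have the median +0.9 kcal/mol; eight of ten moves range from +0.1 kcal/mol to +1.4 kcal/mol: this step lies at the upper edge of that span. The class's median added to the barrier at M06-2X/def2-TZVP estimates the barrier at ωB97M-V/def2-TZVP for a next step computed alike, 0.8 kcal/mol being the allowance: in the class itself that held for eight of ten or more of the steps. Left as they are, this step's two barriers are 1.4 kcal/mol apart; the median puts the sum at 13.8 kcal/mol, a distance of 0.5 kcal/mol: within the allowance. The 92 steps counted do not include this step.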